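Take the two molecules in front of you: partner A is `C[C:8](C)=[O+:3][O-:1]`, which bears O1, O3 and C8, and partner B is `Fc1c(F)c(F)c(CC[SH:4])c(F)c1F`, which bears S4 and H4. In the calculation, partner A has the HOMO of partner A at -6.0 eV at B3LYP-D3(BJ)/def2-SVP and the LUMO of partner A at -1.6 eV at B3LYP-D3(BJ)/def2-SVP. Partner B, for its part, has the HOMO of partner B at -6.7 eV at B3LYP-D3(BJ)/def2-SVP and the LUMO of partner B at -1.1 eV at B3LYP-D3(BJ)/def2-SVP. Now pair each filled orbital with the empty one on the other partner. The gap from the HOMO of partner A to the LUMO of partner B at B3LYP-D3(BJ)/def2-SVP, 4.9 eV, and the gap from the HOMO of partner B to the LUMO of partner A at B3LYP-D3(BJ)/def2-SVP, 5.0 eV, are about the same. So which partner gives electrons? Keep that question open while we look at the drawing.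

Here is the whole step: `C[C:8](C)=[O+:3][O-:1].Fc1c(F)c(F)c(CC[SH:4])c(F)c1F>>C[C:8](C)([O:3][OH:1])[S:4]CCc1c(F)c(F)c(F)c(F)c1F`. The step drawn here, read from left to right, is an addition of the S-H bond of a single thiol molecule across a carbonyl oxide, computed in the gas phase.

What can you read off the structures? On the left, C8 carries two methyl groups and a double bond to O3. O3 bears the positive formal charge, and the terminal O1 bears the negative one. In the other molecule, S4 carries H4 and a two-carbon chain that ends in a ring with five fluorine atoms. What has to change? Two bonds form, C8-S4 and O1-H4, and S4-H4 breaks. C8-O3 drops to a single bond. O3 and O1 stay joined, and the product has a carbon bearing sulfur and the oxygen chain. So you have one hydrogen travelling from sulfur to oxygen and one sulfur arriving at carbon. Do these events belong to a single stage? The path has a single stage.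

How long are the bonds at the saddle point? Partner B starts with an S4-H4 distance of 1.37 Å at the reactant end of the path. The optimised saddle point has C8-S4 at 2.65 Å and O1-H4 at 1.49 Å and S4-H4 at 1.48 Å at the transition state. The product end has a C8-S4 distance of 1.88 Å at the product end of the path and an O1-H4 distance of 0.98 Å.

Next we need a measure of progress. The bond orders are of Wiberg's kind, in the IAO basis and the charges are IAO charges, at B3LYP-D3(BJ)/def2-SVP. How far has each bond come? C8-S4 stands at 27% of its change in bond order at the transition state, and O1-H4 stands at 25% of its change in bond order. Meanwhile, S4-H4 stands at 23% of its change in bond order. Where does that place the saddle point on the path? The saddle point is early, with a synchronicity of 0.96 at the transition state.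

And the hydrogen, does it leave S4 as it arrives at O1? Along the path O1-H4 and S4-H4 change together, and at the transition state, O1-H4 and S4-H4 are about equally far along. What moves in the motion across the saddle point? The structure has a single imaginary frequency of 450i cm-1, and O1-H4 makes up 70% of the stretching of the three forming and breaking bonds in the imaginary mode.

Back to the electrons. At the saddle point, the calculation places a net charge of -0.01 e on partner A at the transition state and a net charge of 0.01 e on partner B at the transition state.

Now, how high is the climb, and where does the step end? The setting, unless another is named: electronic energy, ωB97M-V/def2-TZVP//B3LYP-D3(BJ)/def2-SVP, the gas phase, with a barrier measured from the complex of the two partners. The calculation gives a 5.6 kcal/mol barrier in electronic energy above the complex of the two partners at ωB97M-V/def2-TZVP//B3LYP-D3(BJ)/def2-SVP in the gas phase. The step ends with a -32.7 kcal/mol reaction energy in electronic energy between the minima at the two ends of the path at ωB97M-V/def2-TZVP//B3LYP-D3(BJ)/def2-SVP in the gas phase.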